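`C[C:5]#[N+:4][O-:8].O=C/[CH:3]=[CH:9]/c1ccco1`

Which bonds does this step make between its labelled atoms, which bonds give way, and what does each side hold at those atoms? A methyl group sits on C5 of the nitrile oxide, while an aldehyde group sits on C3 and a furan ring on C9 of the alkene, in the reaction `C[C:5]#[N+:4][O-:8].O=C/[CH:3]=[CH:9]/c1ccco1>>C[C:5]1=[N:4][O:8][C@H:9](c2ccco2)[C@H:3]1C=O`. The step drawn here, read from left to right, is a 1,3-dipolar cycloaddition of a nitrile oxide to an alkene. On the left stand two molecules. In the nitrile oxide, C5 is triple-bonded to N4, which bears a formal positive charge, and N4 is joined to O8, which bears a formal negative charge. The alkene is an unsaturated aldehyde whose double bond C3-C9 is drawn trans. On the right stands one molecule, built on a five-membered ring of C5, N4, O8, C9 and C3, with no formal charge on any atom. Its two new bonds are C5-C3, joining the nitrile carbon to the alkene carbon with the aldehyde group, and O8-C9, joining the oxide oxygen to the alkene carbon with the furan ring. No bond is drawn as gone. C5-N4 drops to a double bond, and C3-C9 drops to a single bond. C3 and C9 are both stereocentres in the product, each drawn with a defined configuration. By reaction energy is meant the difference between the separate, relaxed molecules of the two sides; both levels are run on one set of geometries, from B3LYP-D3(BJ)/def2-SVP; electronic energies in the gas phase are used throughout. For this step the calculation gives a reaction energy of -30.4 kcal/mol at B3LYP-D3(BJ)/def2-SVP and of -25.9 kcal/mol at B3LYP-D3(BJ)/def2-TZVP: a shift of +4.5 kcal/mol. Over 1,539 counted steps of this class, the same change of level shifts the reaction energy by +4.4 kcal/mol in the median, by +3.3 kcal/mol to +5.6 kcal/mol in eight of ten; among those counted, this step lies inside that span. For a further step of this class, add 4.4 kcal/mol to the value at B3LYP-D3(BJ)/def2-SVP, and the result estimates its reaction energy at B3LYP-D3(BJ)/def2-TZVP, give or take 1.2 kcal/mol (how far the span above reaches from its median); that margin is on the change of level alone. Applied to this step, the rule turns -30.4 kcal/mol into -26.0 kcal/mol (plus 4.4 kcal/mol); the calculation at B3LYP-D3(BJ)/def2-TZVP has -25.9 kcal/mol, 0.1 kcal/mol away, inside the margin. With the geometries unchanged, a better level, ωB97M-V/def2-TZVP, gives this step a reaction energy of -39.6 kcal/mol.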